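`FC(F)(F)[C:8]#[N+:3][O-:4].CN(c1ccccc1)[C:6]#[N:2]`

A trifluoromethyl group sits on C8 of the nitrile oxide `[O-:4][N+:3]#[C:8]C(F)(F)F`, where C8 is triply bonded to N3, and N3, with a formal positive charge, carries O4, with a formal negative charge. The partner `CN([C:6]#[N:2])c1ccccc1` has its cyano group on an amine nitrogen that also bears a methyl group and a phenyl ring: C6 stands next to that nitrogen, and N2 is the terminal atom, triply bonded to C6. The step as drawn reads `FC(F)(F)[C:8]#[N+:3][O-:4].CN(c1ccccc1)[C:6]#[N:2]>>CN(c1ccccc1)[c:6]1[o:4][n:3][c:8](C(F)(F)F)[n:2]1`. As drawn, from left to right, this step is a 1,3-dipolar cycloaddition of a nitrile oxide to a cyano group. Two bonds form, and both join one molecule to the other. O4 of the nitrile oxide bonds to C6, the cyano carbon that carries the amine nitrogen; the new bond is O4-C6. C8, the carbon that carries the trifluoromethyl group, bonds to the terminal nitrogen N2, and that new bond is C8-N2. C8-N3 drops to a double bond in the drawn product. N2-C6 drops to a double bond as well. The product `CN(c1ccccc1)[c:6]1[n:2][c:8](C(F)(F)F)[n:3][o:4]1` is a five-membered ring of O4, N3, C8, N2 and C6. In that ring C6 is bonded to three heteroatoms, O4, N2 and the amine nitrogen, while C8 stands between N2 and N3. The product is drawn with no formal charges on N3 and O4. The zero of every barrier is the separated molecules; the barriers told here are electronic energies, all at B3LYP-D3(BJ)/def2-SVP; the structures are the gas-phase ones throughout, and a solvent model is laid on them in single-point calculations. For this step a barrier of 8.1 kcal/mol in the gas phase stands beside one of 10.2 kcal/mol in a conductor-like polarizable continuum model of toluene; that makes a shift of +2.1 kcal/mol. Taking the 66 counted steps of the class together, the barrier shifts by a median of +2.0 kcal/mol, in eight of ten steps by +1.4 kcal/mol to +2.7 kcal/mol; this step, itself counted, lies within that span. With a further step of the class in view, add 2.0 kcal/mol to the value in the gas phase, and the result estimates that step's barrier in the conductor-like model of toluene, in most cases within 0.7 kcal/mol (so far does the span reach from its median); no error of a continuum model is in that margin, only the spread of the shift. Taking this step as the case, 8.1 kcal/mol plus 2.0 kcal/mol is 10.1 kcal/mol; computed in the conductor-like model of toluene, the barrier is 10.2 kcal/mol; the gap, 0.1 kcal/mol, lies inside the margin; with nothing added the gap would be 2.1 kcal/mol.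

How often such an estimate holds was counted on some computed cases of the class; for further cases it may hold less often.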